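How high is the barrier of the step `CC[C@]1(C(=O)OC)C[C@@H:9]2[CH:2]=[N:8][C@H:5]1[N:3]=[N:4]2>>CC[C@]1(C(=O)OC)C[CH:9]=[CH:2][N:8]=[CH:5]1.[N:4]#[N:3]`, and in what sequence do its bonds change along the path?

The answer starts at the reacting atoms. C5 carries N3, N8 and the quaternary carbon, which bears the ethyl group and the ester group. C9 carries N4, C2 and a methylene group. C2 is double-bonded to N8, and N3 is double-bonded to N4, so the two nitrogens N3 and N4 bridge C5 and C9. As drawn, C9-N4 and N3-C5 break, C9-C2 and C5-N8 each rise to a double bond, N3-N4 rises to a triple bond, and N8-C2 drops to a single bond. The products are the six-membered ring `CC[C@@]1(C(=O)OC)C=NC=CC1` and `N#N`.

As drawn, from left to right, this step is a retro-Diels-Alder loss of dinitrogen from the bicyclic adduct of an azine and an alkene.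

The forecaster reasoned that the two breaking bonds were unequal. It argued that the lone pair of N8 could push electron density into C5 as N3-C5 stretched. C9 should have only the adjacent carbon-nitrogen double bond for help, and the forecaster judged that help to be weaker. The forecaster concluded that N3-C5 would lengthen first and that C9-N4 would break afterward. It pictured a path in two stages through one saddle point, with the remaining bond giving way in the second stage. The forecaster reasoned that dinitrogen was an exceptionally stable molecule to lose, and that so strongly downhill a step should have an early transition state. The forecaster also guessed a figure for the barrier of this loss of dinitrogen.

The path itself comes next. What follows is electronic energy at B3LYP-D3(BJ)/def2-SVP in the gas phase, with each barrier counted from the minimum at the reactant end of the path, wherever nothing else is named. Bond orders are Wiberg bond orders in the IAO basis and charges are IAO charges.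

Where does the transition state lie? The transition state comes at 27% of the stretch of the path in which the bonds change. The atoms to watch there are C9, N4, N3 and C5. 27% of the way along the stretch of the path in which the bonds change, the electronic energy at B3LYP-D3(BJ)/def2-SVP in the gas phase lies 7.6 kcal/mol above the minimum at the reactant end of the path; C9-N4 measures 1.85 Å (bond order 0.56), N3-C5 measures 1.79 Å (0.59).

The climb comes out as a barrier of 10.9 kcal/mol at ωB97M-V/def2-TZVP//B3LYP-D3(BJ)/def2-SVP in the gas phase, in electronic energy, above the minimum at the reactant end of the path. The energies of the path itself give a barrier of 7.6 kcal/mol at B3LYP-D3(BJ)/def2-SVP in the gas phase, in electronic energy, above the minimum at the reactant end of the path. The blind forecast of 27.0 kcal/mol for the barrier in electronic energy above the minimum at the reactant end of the path at B3LYP-D3(BJ)/def2-SVP in the gas phase turned out 19.4 kcal/mol too high.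

Do C9-N4 and N3-C5 change together or one after the other? The blind forecast that N3-C5 would change before C9-N4 along the path does not hold: along the path C9-N4 and N3-C5 change together. C9-N4 and N3-C5 are about equally far along at the transition state. The blind forecast that the path would run in two stages does not hold: along the path the bonds change in one stage. On the position of the saddle point, the blind forecast that the transition state would be early holds: the two breaking bonds have made 39% of their change in bond order at the transition state, on average: by that measure (under 40% early, over 60% late) it is early; where it lies on the way, in per cent of the stretch, is another measure.

Further along the path, the two bonds to look at are again C9-N4 and N3-C5. 96% of the way along the stretch of the path in which the bonds change, the electronic energy at B3LYP-D3(BJ)/def2-SVP in the gas phase lies 20.7 kcal/mol below the minimum at the reactant end of the path; C9-N4 measures 2.55 Å (bond order 0.05), N3-C5 measures 2.42 Å (0.06). From the point at 96% of that stretch the energy has 12.1 kcal/mol yet to fall to the minimum at the product end of the path. The step has a -32.8 kcal/mol reaction energy at B3LYP-D3(BJ)/def2-SVP in the gas phase, in electronic energy, between the minima at the two ends of the path.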